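How high is the climb when this diazo imine closes its ring, and how far along the path does the transition state stand?

Let us begin with what the forecaster could see, and what not. It had the structures, the bonds that change, the level and the medium, and it had no number from the calculation. So we take the same view and read the drawing: `CCOC(=O)c1ccc(/[N:1]=[CH:8]/[C:6](C)=[N+:5]=[N-:7])cc1>>CCOC(=O)c1ccc(-[n:1]2[cH:8][c:6](C)[n:5][n:7]2)cc1`.

As drawn, from left to right, this step is a ring closure of an alpha-diazoimine to a 1,2,3-triazole.

Go through the left side atom by atom. The benzene ring with the ester group is attached to N1, and N1 is doubly bonded to C8. C8 is joined to C6, and C6 carries the methyl group and the diazo unit of N5 and N7. The product on the right holds a ring of five atoms, with the aryl group on one of its nitrogens and the methyl group on one of its carbons. The drawing gives N1-N7 as the new bond that closes this ring.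

From there the forecaster started to reason. It pictured N1 using its lone pair to attack the terminal nitrogen N7. The forecaster reasoned that the step would be an electrocyclization of a conjugated chain. It expected the closure to run strongly downhill because the diazo group would lose its charge separation and the new ring would gain stabilization. The forecaster judged that the two ends of the chain would already lie close and that only a small in-plane motion would be needed. It expected the electron-withdrawing aryl ring to raise the barrier slightly. The forecaster concluded that so downhill a step should have an early transition state, with N1-N7 still long. It guessed one value for the barrier and one for that distance.

Now we can turn to the energies, and they need a convention: unless something else is named, an energy here is an electronic energy at ωB97M-V/def2-TZVP on geometries from B3LYP-D3(BJ)/def2-SVP in the gas phase, and a barrier is counted from the minimum at the reactant end of the path. For this closure the calculation gives a barrier in electronic energy above the minimum at the reactant end of the path at ωB97M-V/def2-TZVP//B3LYP-D3(BJ)/def2-SVP in the gas phase that comes to 9.0 kcal/mol. The blind forecast of 13.0 kcal/mol for the barrier in electronic energy above the minimum at the reactant end of the path at ωB97M-V/def2-TZVP//B3LYP-D3(BJ)/def2-SVP in the gas phase lies 4.0 kcal/mol over the calculated value. Across the whole step the calculation has a reaction energy of -25.3 kcal/mol in electronic energy between the minima at the two ends of the path at ωB97M-V/def2-TZVP//B3LYP-D3(BJ)/def2-SVP in the gas phase.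

Next, take the new bond itself. The closed ring has N1-N7 measuring 1.35 Å at the product end of the path. The optimised structure on the crest has N1-N7 measuring 2.30 Å at the transition state. The forecast of 2.05 Å for N1-N7 is 0.25 Å shorter than the calculated value.

That leaves the question of where on the path the crest stands, and for this we need charges and bond orders: by bond order is meant the Wiberg bond order in the IAO basis, by charge the IAO charge, at B3LYP-D3(BJ)/def2-SVP. The two reacting nitrogens start out with -0.30 e on N1 at the reactant end of the path and -0.07 e on N7. Their charges then stand at -0.27 e on N1 at the transition state and -0.03 e on N7. For the new link, the calculation has N1-N7 with a bond order of 0.29. Along the rest of the chain stand N1-C8 with a bond order of 1.62, C8-C6 with a bond order of 1.24 and N5-N7 with a bond order of 2.24. Along the path the bonds change in one stage. N1-N7 has made 19% of its change in bond order at the transition state. The blind forecast that the transition state would be early holds: the saddle point is early.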